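Start with what sits on the reacting atoms. The first partner, `C/[N+:1]([CH2-:9])=[CH:3]/C#N`, has a positively charged nitrogen, N1, that carries a methyl group and lies between two carbons. One of them, C9, is a bare methylene end drawn with the negative charge. The other, C3, is drawn with a double bond to N1 and bears one hydrogen and the cyano group. The second partner, `C1CC1[C:6]#[CH:4]`, is a terminal alkyne: C4 carries only a hydrogen, and C6 carries the cyclopropyl ring.

The product, `C[N:1]1[CH2:9][CH:4]=[C:6](C2CC2)[C@H:3]1C#N`, is a five-membered ring that holds one nitrogen and one double bond. Reading the labels across, two new carbon-carbon bonds are made. C3-C6 forms between the cyano-bearing carbon and the cyclopropyl-bearing carbon. C9-C4 forms between the methylene end and the unsubstituted alkyne carbon. The triple bond C6-C4 drops to a double bond, which stays in the ring, and the double bond N1-C3 drops to a single bond. The formal charges on N1 and C9 are gone in the product, and C3 has become a stereocentre with the cyano group still attached.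

That leaves several things open. How high is the climb? Where on the way does the top of the hill lie? How long are the two new bonds at that place, and how long are they close to the product end? Does the ring close in a single go, or is there a stop on the way?

Two conventions are needed for the walk along the path. On the energies, energies are given in electronic energy at B3LYP-D3(BJ)/def2-SVP in the gas phase, unless something else is named, and a barrier is counted from the complex of the two partners. On the bonds, by bond order is meant the Wiberg bond order in the IAO basis.

On the question of a stop on the way, the path has a single stage. As for the location of the top, the transition state comes at 30% of the stretch of the path in which the bonds change, and judged by how far the bond changes have come, the transition state is early. The things to look at in the molecule there are the two gaps, from the cyano-bearing carbon to the cyclopropyl-bearing carbon and from the methylene end to the alkyne terminus: at 30% of the stretch of the path in which the bonds change the electronic energy at B3LYP-D3(BJ)/def2-SVP in the gas phase is 9.1 kcal/mol above the complex of the two partners, with C3-C6 at 2.59 Å (bond order 0.18), C9-C4 at 2.28 Å (0.29). For the climb itself the calculation finds a 9.1 kcal/mol barrier in electronic energy above the complex of the two partners at B3LYP-D3(BJ)/def2-SVP in the gas phase. A single-point energy on the same geometry yields a 10.5 kcal/mol barrier in electronic energy above the complex of the two partners at ωB97M-V/def2-TZVP//B3LYP-D3(BJ)/def2-SVP in the gas phase.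

How does each new bond move through its own change? For the bond at the methylene end, C9-C4 reaches half of its change at 44% of the stretch of the path in which the bonds change. For the bond at the cyano-bearing carbon, C3-C6 reaches half of its change at 57% of that stretch.

What remains is the product end of the stretch, where the same two distances and the energy of the closing ring are the things to check: at 98% of the stretch of the path in which the bonds change the electronic energy at B3LYP-D3(BJ)/def2-SVP in the gas phase is 49.4 kcal/mol below the complex of the two partners, with C3-C6 at 1.66 Å (bond order 0.89), C9-C4 at 1.54 Å (0.99).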